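Which bonds have to be made and broken in `COC(=O)C[C@@:4]1([N+:3](C)(C)[O-:8])CC[CH2:2]1>>COC(=O)C[C:4]1=[CH:2]CC1.C[N:3](C)[OH:8]`? The new bond is H2-O8, and the bonds that break are H2-C2 and C4-N3.

The step drawn here, read from left to right, is a Cope elimination.

What is the reactant? `COC(=O)C[C:4]1([N+:3](C)(C)[O-:8])CC[CH2:2]1` is built on a four-membered carbon ring, with C4 as one of its atoms. Beyond its two ring neighbours, C4 bears N3 and a methylene group that leads to a methyl ester. N3 carries two methyl groups and O8, with a formal positive charge on N3 and a formal negative charge on O8.

Where does the departing hydrogen start? C2 is a ring methylene bonded directly to C4, and H2 is one of its two hydrogens. H2 passes from C2 to O8.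

What forms on the carbon side? `COC(=O)C[C:4]1=[CH:2]CC1` is a four-membered ring in which C2-C4 rises to a double bond. C2 bears a single hydrogen, and the ester arm stands on C4.

What forms on the nitrogen side? `C[N:3](C)[OH:8]` is a neutral hydroxylamine, with N3 bonded to two methyl groups and O8, and with the former H2 on O8. One molecule on the left gives two on the right.

The energies are electronic, in the gas phase; by reaction energy is meant the difference between the separate, relaxed molecules of the two sides; both levels are run on one set of geometries, from B3LYP-D3(BJ)/def2-SVP. This step's reaction energy is 0.3 kcal/mol at B3LYP/def2-SVP and 12.2 kcal/mol at B3LYP-D3(BJ)/def2-SVP, a shift of +11.9 kcal/mol. In this class, with 61 steps counted, the same change of level shifts the reaction energy by +8.2 kcal/mol in the median, by +6.5 kcal/mol to +10.3 kcal/mol in eight of ten; this step is among those counted and lies over that span. For a further step of this class, add 8.2 kcal/mol to the value at B3LYP/def2-SVP, and the result estimates its reaction energy at B3LYP-D3(BJ)/def2-SVP; the margin is 2.1 kcal/mol (how far the span above reaches from its median); such a margin covers the move from one level to the other and says nothing of the error left at the second. On this step: 0.3 kcal/mol plus 8.2 kcal/mol gives 8.5 kcal/mol; the calculation at B3LYP-D3(BJ)/def2-SVP has 12.2 kcal/mol; the difference, 3.7 kcal/mol, is outside the margin.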